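The forecaster in this case had the drawn structures, the bonds that change, the level and the medium. It could read connectivity and formal charges, but it could see no barrier, no length and no bond order from the calculation. The step as drawn is `Fc1c(F)c(F)c(/[N:9]=[CH:4]/[CH:5]=[N+:8]=[N-:6])c(F)c1F>>Fc1c(F)c(F)c(-[n:9]2[n:6][n:8][cH:5][cH:4]2)c(F)c1F`. The step drawn here, read from left to right, is a ring closure of an alpha-diazoimine to a 1,2,3-triazole.

On the left stands an open chain. N9 carries the pentafluorophenyl group and is doubly bonded to C4, and C4 is singly bonded to C5. C5 then bears the diazo unit, with a formal positive charge on N8 and a formal negative charge on the terminal N6. The product on the right holds a five-membered ring with four ring atoms besides the one that bears the pentafluorophenyl group. Between the two sides N9-N6 forms, and no bond breaks.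

The forecaster reasoned that the chain would reorganise in one motion, with N9 as the nucleophilic end and N6 as the electrophilic end. It reasoned that the imine geometry would turn the lone pair of N9 toward N6. The open chain was expected to prefer an extended arrangement, and part of the barrier should go into rotating it into a folded form. The pentafluorophenyl group should draw electron density from N9 and raise the barrier slightly. The forecaster inferred its figure for the barrier from these costs. It expected a strong driving force from the product ring, with the new N9-N6 bond still long at the transition state. The forecaster judged the transition state central because the chain should already be largely planar there, with N9 pyramidalized.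

The calculation locates a transition state with a single imaginary frequency of 145i cm-1. The level is ωB97M-V/def2-TZVP//B3LYP-D3(BJ)/def2-SVP in the gas phase and the energies are given in enthalpy, unless something else is named; a barrier is counted from the reactant at its lowest located minimum. For the step as a whole the calculation has a reaction energy of -16.3 kcal/mol in enthalpy between the separate, relaxed molecules of the two sides at ωB97M-V/def2-TZVP//B3LYP-D3(BJ)/def2-SVP in the gas phase. The climb to the transition state comes out as a barrier of 9.2 kcal/mol in enthalpy above the reactant at its lowest located minimum at ωB97M-V/def2-TZVP//B3LYP-D3(BJ)/def2-SVP in the gas phase. The blind forecast of 16.0 kcal/mol for the barrier in enthalpy above the reactant at its lowest located minimum at ωB97M-V/def2-TZVP//B3LYP-D3(BJ)/def2-SVP in the gas phase came out 6.8 kcal/mol too high.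

The next question is the geometry of the new bond. The path ends with N9-N6 at 1.36 Å at the product end of the path, and the optimised saddle point has N9-N6 at 2.21 Å at the transition state. The forecast of 2.10 Å for N9-N6 came out 0.11 Å too short, which counts as a hit.

Next come the bonds themselves. Bond orders are Wiberg bond orders in the IAO basis and charges are IAO charges, at B3LYP-D3(BJ)/def2-SVP. The same structure has N9-N6 with a bond order of 0.34 at the transition state, N9-C4 with a bond order of 1.57 and C4-C5 with a bond order of 1.29. Within the diazo unit the figure is N8-N6 with a bond order of 2.23. N9-N6 has made 24% of its change in bond order. The blind forecast that the transition state would be central does not hold: the transition state is early.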